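The forecaster's first thought on seeing `C/[C:3](=[N:2]/[CH3:7])[NH:6]O` was that the four reacting atoms would have to close into a small ring. Reading the drawn structures for myself: C7 is the methyl carbon on the imine nitrogen N2, C3 is the carbon between N2 and N6, and N6 carries the hydroxyl group. In the products `O[NH:6][CH3:7]` and `C[C:3]#[N:2]`, C7 sits on N6. C7-N6 forms, C7-N2 breaks and N6-C3 breaks.

Now the reasoning behind the guesses, kept short. The forecaster reasoned that a ring this small would make N6 approach the methyl carbon from the same side that N2 leaves. It thought that backside displacement should be impossible in such an arrangement. A front-side substitution at a saturated carbon was expected to be very costly, and the forecaster pictured a flattened methyl group sitting between two distant nitrogens. The forecaster concluded that the barrier should be very high, with the geometric penalty expected to be its main part. The hydroxyl group on N6 was expected to bring no real relief.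

For the geometry, the forecaster argued that the lone pair on N6 would have to be freed from conjugation with C3 before it could reach the methyl carbon. It therefore expected a strongly stretched N6-C3 bond at the saddle point. The new C7-N6 bond was expected to be long there, with the methyl group partly detached from N2. The forecaster judged that both breaking bonds would be far along and that the cyano group would be largely in place. From that it inferred that the transition state should be late.

The energies are electronic energies at B3LYP-D3/TZVP in the gas phase, each side as the set optimised it, each molecule on its own: the energies and the saddle point come from the RGD1 data set, which assigned the saddle point to this reaction with a trained classifier and reports no path followed from it at a DFT level. Ours are the bond orders (Wiberg, IAO basis) and the IAO charges, at B3LYP-D3(BJ)/def2-SVP on the set's geometries.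

Geometry before energies. For the new bond, the optimised saddle point has a C7-N6 distance of 2.08 Å at the transition state. On that length: the forecast of 2.15 Å for C7-N6 came out 0.07 Å too long, which counts as a hit. The bond from the methyl carbon to the imine nitrogen comes next, and the calculation finds a C7-N2 distance of 2.33 Å. Note for later reading: C7-N2 at the transition state, 2.33 Å, is longer than C7-N6, 2.08 Å.

Then the bond between N6 and C3, where the structure shows an N6-C3 distance of 1.54 Å at the transition state. The forecast of 1.90 Å for N6-C3 came out 0.36 Å too long. The bond orders of the two breaking bonds can be set side by side: the bond order of C7-N2 at the transition state, 0.42, is smaller than that of N6-C3, 0.82. The bond inside the cyano group has a C3-N2 bond order of 2.12 at the transition state.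

How far has each bond come at the saddle point? In shares of the change in bond order: C7-N6 has made 44% of its change in bond order, and C7-N2 has made 59% of its change in bond order. For the third bond, N6-C3 has made 28% of its change in bond order. Comparing the two breaking bonds, at the transition state, N6-C3 is less advanced than C7-N2. Averaged, the three forming and breaking bonds have made 44% of their change in bond order on average at the transition state. As for where that puts the saddle point between the two sides, the blind forecast that the transition state would be late does not hold: this is a central transition state.

Energies to finish. Between the two sides the computed result is a 5.3 kcal/mol reaction energy. For the back reaction there is a 76.9 kcal/mol reverse barrier above the separate products. In the forward direction the saddle point means a barrier above the reactant that comes to 82.2 kcal/mol. Against that number, the blind forecast of 95.0 kcal/mol for the barrier came out 12.8 kcal/mol too high.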